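`Clc1ccc([C:6](=[O:5])[CH2:3][B:2]2OCCCO2)cc1>>Clc1ccc([C:6]([O:5][B:2]2OCCCO2)=[CH2:3])cc1`

`Fc1cc(F)cc([C:6](=[O:5])[CH2:3][B:2]2OCCCO2)c1>>Fc1cc(F)cc([C:6]([O:5][B:2]2OCCCO2)=[CH2:3])c1`

Each of the two reactions drawn here, read from left to right, is a 1,3-shift of boron from carbon to oxygen in an alpha-boryl ketone.

The single change between the two structures lies in the aryl group on C6: the 4-chlorophenyl member carries a chlorine on the ring carbon opposite the point of attachment, and the 3,5-difluorophenyl member carries a fluorine on each of the two ring carbons meta to that point. Everything else in the two drawings is identical. Each reactant is an aryl ketone in which C6 is the carbonyl carbon, double-bonded to O5 and bonded to the aryl ring and to the methylene carbon C3. C3 also carries the boron atom B2. The boron atom belongs to a six-membered ring made up of two oxygens and three methylene carbons, and this ring stays intact in both reactions. In both reactions B2-O5 forms and B2-C3 breaks. C3-C6 rises to a double bond, and C6-O5 drops to a single bond. The aryl group is bonded directly to C6, a reacting atom that keeps C3 and O5 as neighbours; the halogens stand further off, separated from C6 by ring carbons. Each product is a boron enolate: C6 bears the unchanged aryl group, the terminal methylene carbon C3 and O5, which links C6 to B2. B2 then carries three oxygens, O5 and the two of its ring, and no carbon.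

The geometries come from the gas phase for both media; for either member a barrier is the height above the reactant at its lowest located minimum; no lower barrier is named where the two lie within 1.0 kcal/mol; electronic energy and the level B3LYP-D3(BJ)/def2-SVP apply to every barrier here. The 4-chlorophenyl member's barrier stands at 27.2 kcal/mol and the 3,5-difluorophenyl member's at 28.7 kcal/mol in the gas phase; between the two lies a gap of 1.5 kcal/mol, the 4-chlorophenyl member being the lower. In a conductor-like polarizable continuum model of toluene, the 4-chlorophenyl member has a barrier of 27.3 kcal/mol and the 3,5-difluorophenyl member one of 28.8 kcal/mol; between the two lies a gap of 1.5 kcal/mol, the 4-chlorophenyl member being the lower. The 4-chlorophenyl member's barrier moves by +0.1 kcal/mol from the gas phase to the conductor-like model of toluene, the 3,5-difluorophenyl member's by +0.1 kcal/mol: taken as the 3,5-difluorophenyl member's barrier less the 4-chlorophenyl member's, the gap is +1.5 kcal/mol before the change and after, the same to the tenth. Taking the counted pairs of the class together, 30 pairs of 35 reactions, by size, the median move is 0.5 kcal/mol for a barrier and 0.3 kcal/mol for a gap, and eight gaps of ten move by 0.8 kcal/mol or less; of the 23 pairs with a called gap in the gas phase the order is the same in the conductor-like model of toluene for 22, the other way round for none and too close to call for 1; the class's count takes in this pair too. For a further pair of this class, the gap in the gas phase stands for the gap in the conductor-like model of toluene, give or take 0.8 kcal/mol in eight cases of ten; against a gap's 0.3 kcal/mol, a barrier's own median move is 0.5 kcal/mol: more, but not twice as much; these numbers leave aside how near the continuum model comes to the truth. This pair's own move of the gap, 0.0 kcal/mol, lies within the 0.8 kcal/mol that covers eight cases of ten; the 4-chlorophenyl member has the lower barrier in the gas phase and in the conductor-like model of toluene alike: the order holds.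

How often such an estimate holds was counted on some computed cases of the class; for further cases it may hold less often.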